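`CC[C:2](C)=[C:1]=O.CCC[CH:8]=[O:5]>>CCC[C@@H:8]1[C@:2](C)(CC)[C:1](=O)[O:5]1`

`CO[C:2](C)=[C:1]=O.CCC[CH:8]=[O:5]>>CCC[C@@H:8]1[C@:2](C)(OC)[C:1](=O)[O:5]1`

As drawn, from left to right, either reaction is a [2+2] cycloaddition of a ketene with a carbonyl compound to a beta-lactone.

Same in both: the partner is butanal, whose aldehyde carbon C8 carries a propyl chain and a hydrogen and is double-bonded to O5. The ketene frame is also shared. Its central carbon C1 holds the terminal oxygen and a double bond to C2, and C2 carries a methyl group. In both reactions the new bonds are C2-C8 and C1-O5, and nothing is drawn as breaking outright. C2-C1 drops to a single bond, and C8-O5 drops to a single bond. The terminal oxygen stays on C1 as a carbonyl oxygen.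

The one change is the second group on C2. The ethyl member has an ethyl group there, attached through carbon; the methoxy member has a methoxy group, attached through its oxygen. That puts the varied group directly on a reacting atom, one that gains a bond.

Each product is a four-membered lactone ring of three carbons and one oxygen. In it, C1 is the carbonyl carbon bonded to O5, and C8 keeps its propyl chain and hydrogen. C2 is a ring carbon bearing the methyl group and the varied group.

The numbers compared are electronic energies at B3LYP-D3(BJ)/def2-SVP; which barrier is the lower is said only for gaps over 1.0 kcal/mol; both media use one set of geometries, optimised in the gas phase; the zero of both barriers is the separated molecules.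

The ethyl member's barrier stands at 22.3 kcal/mol and the methoxy member's at 11.2 kcal/mol in the gas phase; the methoxy member's is the lower by 11.1 kcal/mol.

The ethyl member comes to a barrier of 22.7 kcal/mol in a conductor-like polarizable continuum model of acetonitrile, the methoxy member to one of 12.6 kcal/mol: the two lie 10.1 kcal/mol apart, and the methoxy member has the lower barrier.

Between the gas phase and the conductor-like model of acetonitrile the two barriers move by +0.4 kcal/mol (the ethyl member) and +1.4 kcal/mol (the methoxy member); with its sign, as the methoxy member's barrier less the ethyl member's, the gap reads -11.1 kcal/mol and then -10.1 kcal/mol: a move of 1.0 kcal/mol.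

Among 455 counted pairs that 355 reactions of the class form, the same change of medium moves a barrier by 0.9 kcal/mol in the median and a pair's gap by 0.7 kcal/mol, sizes without sign; eight of ten gaps move by 1.5 kcal/mol or less; where the gap is called in the gas phase, in 332 pairs, the order holds in the conductor-like model of acetonitrile in 306, turns in 5 and is too close to call in 21; this pair is one of those counted.

Turning to a further pair of the class, take the gap in the gas phase as the estimate of the gap in the conductor-like model of acetonitrile, usually to within 1.5 kcal/mol; against a gap's 0.7 kcal/mol, a barrier's own median move is 0.9 kcal/mol: more, but not twice as much; these numbers leave aside how near the continuum model comes to the truth.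

This pair's own move of the gap, 1.0 kcal/mol, lies within the 1.5 kcal/mol that covers eight cases of ten; the order of the two holds, with the methoxy member the lower in the gas phase as in the conductor-like model of acetonitrile.

How often such an estimate holds was counted on some computed cases of the class; for further cases it may hold less often.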